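`C1CO[B:8]([CH2:3][CH:9]=[CH2:1])O1.FC(F)[CH:4]=[O:5]`

Let us start with what is drawn on the board. The boron B8 of `[CH2:1]=[CH:9][CH2:3][B:8]1OCCO1` sits in a five-membered ring with two oxygens and two carbons, and it also carries an allyl group. That group is bound to boron through the methylene carbon C3, C9 is its middle carbon, and C1 is the methylene at the far end. The partner is `[O:5]=[CH:4]C(F)F`, whose carbonyl carbon C4 bears a difluoromethyl group and whose carbonyl oxygen is O5.

Now the bonds the drawing asks for. C1-C4 forms, B8-O5 forms and C3-B8 breaks. C9-C3 gains double-bond character, while C1-C9 and O5-C4 each drop to a single bond. The allyl group therefore arrives at C4 through C1, the end that was never bound to boron. In the product, `[CH2:3]=[CH:9][CH2:1][C@@H:4]([O:5][B:8]1OCCO1)C(F)F`, C4 carries the difluoromethyl group, O5 and the chain of C1, C9 and C3, and boron sits on O5 and keeps its ring. In the calculation, the reacting atoms C1, C9, C3, B8, O5 and C4 form a ring of six atoms at the transition state, and that ring is a boat.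

What should we look for? From the structures one would expect the difluoromethyl group to pull electron density from C4 and make it a better acceptor for the new carbon-carbon bond. The forecaster reasoned that this should lower the barrier relative to a simple alkyl aldehyde. The forecaster argued that the ring oxygens would donate into the empty orbital of boron, so the step should keep a barrier. The forecaster pictured a complex in which O5 would already lie near B8, and it judged the barrier from there. The forecaster expected the tightening of B8-O5 and the formation of C1-C4 to run in step, and it expected the cleavage of C3-B8 to lag. The transition state should be central, and the path should run in one continuous stage with no intermediate.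

Two conventions go on the board. Barriers are counted from the complex of the two partners; unless something else is named they are given in electronic energy, in the gas phase, at B3LYP-D3(BJ)/def2-SVP. Also, the bond orders are of Wiberg's kind, in the IAO basis and the charges are IAO charges.

The three bonds to watch along the path are C1-C4, B8-O5 and C3-B8. 26% into the stretch of the path in which the bonds change, the electronic energy at B3LYP-D3(BJ)/def2-SVP in the gas phase stands at 13.2 kcal/mol above the complex of the two partners; C1-C4 is 2.68 Å long (bond order 0.09), B8-O5 is 1.84 Å long (0.38), C3-B8 is 1.63 Å long (0.86).

What we want next is the top of the profile. The calculation gives a barrier in electronic energy above the complex of the two partners at B3LYP-D3(BJ)/def2-SVP in the gas phase that comes to 15.0 kcal/mol. Beside it stands a barrier in electronic energy above the complex of the two partners at ωB97M-V/def2-TZVP//B3LYP-D3(BJ)/def2-SVP in the gas phase that comes to 18.1 kcal/mol. For the height, the blind forecast of 13.0 kcal/mol for the barrier in electronic energy above the complex of the two partners at B3LYP-D3(BJ)/def2-SVP in the gas phase lies 2.0 kcal/mol under the calculated value and counts as a hit.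

Where on the path does that top lie? The transition state comes at 45% of the stretch of the path in which the bonds change. The blind forecast that the transition state would be central does not hold: judged by how far the bond changes have come, the transition state is early.

How do the forming and breaking bonds run against each other? Along the path B8-O5 changes before C3-B8. The blind forecast that B8-O5 and C1-C4 would change together along the path is one that the numbers lean against: they put B8-O5 ahead, though not by enough on every measure for a firm call.

Beyond the saddle we look at the same three bonds once more. 75% into the stretch of the path in which the bonds change, the electronic energy at B3LYP-D3(BJ)/def2-SVP in the gas phase stands at 0.8 kcal/mol above the complex of the two partners; C1-C4 is 1.81 Å long (bond order 0.78), B8-O5 is 1.42 Å long (0.95), C3-B8 is 2.02 Å long (0.31).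

Last, the profile as a whole. The blind forecast that the path would run in one stage holds: the path has a single stage.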